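A: One bond has to be made and none has to break in `C/[N:2]=[C:1](\C(F)(F)F)[N:9]=[N+:5]=[N-:6]>>C[n:2]1[c:1](C(F)(F)F)[n:9][n:5][n:6]1`: N2-N6 closes the ring.

B: The step drawn here, read from left to right, is an azide-tetrazole ring closure. Read the left side for me. What is bonded to what?

A: C1 carries the trifluoromethyl group and two nitrogens. N2 is drawn with a double bond to C1 and bears the methyl group. N9 is drawn with a single bond to C1 and opens the chain N9, N5, N6. That chain holds two double bonds, with a formal plus on N5 and a formal minus on N6.

B: And the right side?

A: The product is drawn as a five-membered ring with a methyl group and a trifluoromethyl group on it. Its ring atoms are N2, C1, N9, N5 and N6. The methyl group stays on N2, and the trifluoromethyl group stays on C1.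

B: So the new bond joins the nitrogen with the methyl group to the nitrogen with the formal minus. Three things stay open. How many stages does the path have? Where on it does the transition state lie? How high is the barrier, and what does the whole step give in energy?

A: The bond orders are of Wiberg's kind, in the IAO basis. Besides N2-N6, the bond order goes up at C1-N9 and down at N2-C1 and N5-N6. What follows is electronic energy at B3LYP-D3(BJ)/def2-SVP in the gas phase wherever nothing else is named, with each barrier counted from the minimum at the reactant end of the path. As for the shape, the path has a single stage.

B: Then which distance do we watch along it?

A: The distance to watch is N2-N6, between the methyl-bearing nitrogen and the tip of the chain: 25% into the stretch of the path in which the bonds change, the electronic energy at B3LYP-D3(BJ)/def2-SVP in the gas phase stands at 14.3 kcal/mol above the minimum at the reactant end of the path; N2-N6 is 2.26 Å long (bond order 0.27).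

B: Where is the saddle point, and how high?

A: The transition state comes at 34% of the stretch of the path in which the bonds change. The calculation gives a barrier in electronic energy above the minimum at the reactant end of the path at B3LYP-D3(BJ)/def2-SVP in the gas phase that comes to 14.6 kcal/mol, and beside it stands a barrier in electronic energy above the minimum at the reactant end of the path at ωB97M-V/def2-TZVP//B3LYP-D3(BJ)/def2-SVP in the gas phase that comes to 14.8 kcal/mol.

B: Going by the bonds, which end of the path is the saddle point near?

A: Judged by how far the bond changes have come, the transition state is early.

B: And where does the new bond pass the middle of its change?

A: N2-N6 reaches half of its change at 59% of the stretch of the path in which the bonds change.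

B: What is there to look at on the far side of that?

A: Look again at the new bond between N2 and N6: 98% into the stretch of the path in which the bonds change, the electronic energy at B3LYP-D3(BJ)/def2-SVP in the gas phase stands at 10.0 kcal/mol below the minimum at the reactant end of the path; N2-N6 is 1.42 Å long (bond order 1.15). The point at 98% of that stretch is not the path's end: its energy stands 5.4 kcal/mol above the minimum at the product end of the path. The step comes out with a -15.4 kcal/mol reaction energy in electronic energy between the minima at the two ends of the path at B3LYP-D3(BJ)/def2-SVP in the gas phase.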